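Start with what is drawn, and ask what it actually tells us. In `[CH:6]#[N+:3][S-:5]`, C6 carries one hydrogen and is joined to N3, which bears the positive formal charge, while S5 at the other end bears the negative one. In `[CH2:1]=[CH:8]OC`, a methoxy group sits on C8, and its neighbour C1 is a methylene end. The C6-C8 and S5-C1 bonds form in the same step, and C8-C1 drops to a single bond. C6-N3, drawn triple in the reactant, is drawn double in the product. The product `CO[C@@H]1C=NSC1` is a five-membered ring.

What might one predict from that alone? The forecaster reasoned that the methoxy group would make the alkene electron-rich. It reasoned that the oxygen on C8 would stabilise the positive charge building there. The forecaster judged the dipole inherently reactive. It expected the methoxy group to narrow the frontier-orbital gap further. The forecaster concluded that the barrier should sit below those of less reactive dipoles. For the overall balance, the forecaster reasoned that two strong sigma bonds would replace two pi bonds. It thought the starting dipole high in energy and expected the reaction to lie downhill.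

Before any figure can mean anything, its convention has to be fixed: energies are given in electronic energy at ωB97M-V/def2-TZVP//B3LYP-D3(BJ)/def2-SVP in the gas phase, unless something else is named, and a barrier is counted from the separated molecules. The step has a barrier in electronic energy above the separated molecules at ωB97M-V/def2-TZVP//B3LYP-D3(BJ)/def2-SVP in the gas phase that comes to 13.3 kcal/mol. On the climb itself, the blind forecast of 11.0 kcal/mol for the barrier in electronic energy above the separated molecules at ωB97M-V/def2-TZVP//B3LYP-D3(BJ)/def2-SVP in the gas phase came out 2.3 kcal/mol too low. Between the two ends of the step, the calculation finds a reaction energy of -48.0 kcal/mol in electronic energy between the separate, relaxed molecules of the two sides at ωB97M-V/def2-TZVP//B3LYP-D3(BJ)/def2-SVP in the gas phase. The blind forecast of -50.0 kcal/mol for the reaction energy in electronic energy between the separate, relaxed molecules of the two sides at ωB97M-V/def2-TZVP//B3LYP-D3(BJ)/def2-SVP in the gas phase came out 2.0 kcal/mol too low, which counts as a hit.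

Is a bare electronic energy the figure to quote? The first correction brings a barrier in electronic energy with zero-point energy above the separated molecules at ωB97M-V/def2-TZVP//B3LYP-D3(BJ)/def2-SVP in the gas phase that comes to 14.4 kcal/mol. Thermal terms then bring a barrier in enthalpy above the separated molecules at ωB97M-V/def2-TZVP//B3LYP-D3(BJ)/def2-SVP in the gas phase that comes to 13.5 kcal/mol. What of a free energy? The step carries a barrier in free energy (harmonic, 1 atm) above the separated molecules at ωB97M-V/def2-TZVP//B3LYP-D3(BJ)/def2-SVP in the gas phase that comes to 25.0 kcal/mol. And how much hangs on the low modes? Their treatment brings a barrier in free energy (low modes after Grimme, 1 atm) above the separated molecules at ωB97M-V/def2-TZVP//B3LYP-D3(BJ)/def2-SVP in the gas phase that comes to 25.3 kcal/mol.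

One convention is still open. The standard state of a free energy for dissolved molecules is the reference concentration at which each species is counted, conventionally a solution of unit molarity. On that footing, the harmonic treatment gives a barrier in free energy (harmonic, 1 M) above the separated molecules at ωB97M-V/def2-TZVP//B3LYP-D3(BJ)/def2-SVP in the gas phase that comes to 23.1 kcal/mol. The low-mode treatment gives a barrier in free energy (low modes after Grimme, 1 M) above the separated molecules at ωB97M-V/def2-TZVP//B3LYP-D3(BJ)/def2-SVP in the gas phase that comes to 23.4 kcal/mol.

Last, where does the count start? The two partners can meet in a complex, and from that minimum the step has a barrier in electronic energy above the complex of the two partners at ωB97M-V/def2-TZVP//B3LYP-D3(BJ)/def2-SVP in the gas phase that comes to 17.6 kcal/mol. The same complex, taken with the low-mode treatment, gives a barrier in free energy (low modes after Grimme, 1 atm) above the complex of the two partners at ωB97M-V/def2-TZVP//B3LYP-D3(BJ)/def2-SVP in the gas phase that comes to 19.6 kcal/mol. How far apart do the two zeros lie? Counted from the complex of the two partners the barrier in electronic energy at B3LYP-D3(BJ)/def2-SVP in the gas phase is 5.4 kcal/mol higher than counted from the separated molecules. The depth of the complex is no sharp number here: in a double-zeta basis close partners borrow each other's basis functions, and that lowers both the complex and the transition state by a few kcal/mol against the separated molecules.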